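Groups on or next to the reacting atoms, straight off the drawing `CC(C)=[C:8]=[O:1].C[C:9](F)=[C:2]=O>>CC(C)=[C:8]1[O:1][C:2](=O)[C@@:9]1(C)F`: two methyl groups on the carbon double-bonded to C8, and a methyl group plus a fluorine on C9.

The step drawn here, read from left to right, is a [2+2] cycloaddition of two ketenes to a 4-alkylidene beta-lactone (the diketene type).

Both molecules are ketenes, each with a middle carbon carrying two double bonds, one to oxygen and one to carbon. In `CC(C)=[C:8]=[O:1]` the middle carbon is C8: O1 on one side, and on the other the carbon with the two methyl groups, which holds no hydrogen. In `C[C:9](F)=[C:2]=O` the middle carbon is C2: an oxygen with no label on one side, C9 on the other. C9 holds no hydrogen either.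

Note for later: the two ketenes enter differently. The dimethyl ketene brings its carbon-oxygen double bond, C8-O1. The other ketene brings its carbon-carbon double bond, C9-C2. Its carbon-oxygen double bond stays out of the bond changes, and so does the carbon-carbon double bond of the dimethyl ketene.

Two bonds form between the molecules. C9-C8 forms, joining the fluorine-bearing carbon to the middle carbon of the dimethyl ketene. C2-O1 forms, joining the other middle carbon to the oxygen of the dimethyl ketene. C8-O1 drops to a single bond, and C9-C2 drops to a single bond.

New in `CC(C)=[C:8]1[O:1][C:2](=O)[C@@:9]1(C)F` is a four-membered ring, running C8, O1, C2, C9 and back to C8. Outside the ring, C8 bears its double bond to the carbon with the two methyl groups, and C2 bears a double bond to oxygen, the lactone carbonyl. C9 now bears four different groups, drawn as one defined stereocentre.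

Counted from the separated molecules; in this class two molecules meet at the saddle point; all at B3LYP-D3(BJ)/def2-SVP in the gas phase, the geometries and harmonic frequencies too. Added here is the change in zero-point energy, the energy that a molecule's vibrations keep even at absolute zero. This reaction's barrier: 13.5 kcal/mol in electronic energy, 14.4 kcal/mol with zero-point energy; the correction is +0.9 kcal/mol. 272 reactions of the class are counted: their median correction is +1.3 kcal/mol, and four of five run from +0.8 kcal/mol to +1.9 kcal/mol. Among these reactions a correction of +1.3 kcal/mol brought the electronic barrier to the one with zero-point energy, within a margin of 0.6 kcal/mol, in at least four cases in five. For this reaction the sum is 14.8 kcal/mol, the computed barrier 14.4 kcal/mol: a gap of 0.4 kcal/mol, inside the margin.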